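`C[C:6]1(C(N)=O)[N:9]=[C:7]1[CH3:4]`

Three bonds have to be dealt with here. C6-C4 forms, while C6-C7 breaks and C4-C7 breaks. Before trusting any story about that, it is worth checking what the drawn structures actually commit us to.

The reactant is `C[C:6]1(C(N)=O)[N:9]=[C:7]1[CH3:4]`. It holds a ring of three atoms, C6, C7 and N9, with a double bond drawn from N9 to C7. C7 carries the methyl carbon C4. C6 carries a methyl group of its own and the primary amide group. The product is `C[C:6](C(N)=O)([N+:9]#[C-:7])[CH3:4]`. Here the ring is gone. N9 is still attached to C6, and C7 is now a terminal carbon, drawn with a negative formal charge beside a positive N9 and joined to nothing but N9. The methyl carbon C4 has moved from C7 to C6, so C6 ends with two methyl groups, the amide group and N9. The bond C7-N9, drawn double in the reactant, is drawn triple in the product. The reacting carbons C4, C6 and C7 make up a ring of three atoms at the transition state.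

That much is bookkeeping. What has to be known beyond it? How high does the energy stand along the way, and where on the path is the top? Where do C4, C6 and C7 stand relative to one another near the start of the changes, and where near their end? Is there one stage or are there several?

Any answer in bond orders needs a definition beforehand: bond orders are Wiberg bond orders in the IAO basis and charges are IAO charges. Any answer in energies needs a convention as well: what follows is electronic energy at B3LYP-D3(BJ)/def2-SVP in the gas phase wherever nothing else is named, with each barrier counted from the minimum at the reactant end of the path.

Start at the reactant end and look at the triangle of C4, C6 and C7, asking what separates the methyl carbon from its destination and how the two old bonds at C7 are doing. In the calculation, 2% into the stretch of the path in which the bonds change, the electronic energy at B3LYP-D3(BJ)/def2-SVP in the gas phase stands at 46.0 kcal/mol above the minimum at the reactant end of the path; C6-C4 is 2.39 Å long (bond order 0.02), C6-C7 is 1.61 Å long (0.80), C4-C7 is 1.51 Å long (1.02).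

The next thing to know is the location of the top. According to the computed path, the transition state lies at 44% of the stretch of the path in which the bonds change. A sceptic then asks what the position looks like when judged on the bonds themselves, and judged by how far the bond changes have come, the transition state is central. As for the number of stages, the path has a single stage.

How far along does each bond reach its midpoint? For the new bond, C6-C4 is half changed at 54% of the stretch of the path in which the bonds change. For the two bonds at C7, C6-C7 is half changed at 47% of that stretch, and C4-C7 is half changed at 47% of that stretch.

Now look on the product side of the top, again at the same three distances, and ask what still ties C7 to the two carbons. There, 77% into the stretch of the path in which the bonds change, the electronic energy at B3LYP-D3(BJ)/def2-SVP in the gas phase stands at 45.4 kcal/mol above the minimum at the reactant end of the path; C6-C4 is 1.78 Å long (bond order 0.83), C6-C7 is 1.91 Å long (0.25), C4-C7 is 2.14 Å long (0.13).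

What remains is the height of the whole climb, and whether it depends on one method alone. The path's own top corresponds to a barrier of 70.2 kcal/mol in electronic energy above the minimum at the reactant end of the path at B3LYP-D3(BJ)/def2-SVP in the gas phase. A single-point check on the same geometries returns a barrier of 68.8 kcal/mol in electronic energy above the minimum at the reactant end of the path at ωB97M-V/def2-TZVP//B3LYP-D3(BJ)/def2-SVP in the gas phase.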